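The forecaster pictured `[CH3:5][OH:8].N#Cc1ccc([C:6](C2CC2)=[O:3])cc1>>[CH2:5]=[O:8].N#Cc1ccc([C@H:6](C2CC2)[OH:3])cc1` as one passage in which H5 would go over to C6 as a hydride while H8 would go over to O3 as a proton. The step drawn here, read from left to right, is an uncatalysed transfer of two hydrogens from an alcohol to a carbonyl group. Partner A is `[CH3:5][OH:8]`, which bears O8, C5, H5 and H8, and partner B is `N#Cc1ccc([C:6](=[O:3])C2CC2)cc1`, which bears O3 and C6.

What do the drawn structures demand? In partner A, H5 sits on C5 and H8 sits on O8. C6 and O3 make up the carbonyl group of partner B, and C6 also bears a cyclopropyl ring and an aryl ring with a cyano group. Across the arrow, H5-C5 and O8-H8 break, while H5-C6 and H8-O3 form. C5-O8 rises to a double bond and C6-O3 drops to a single bond.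

How high should the climb be? The forecaster reasoned that two strong bonds would have to stretch at once with no metal or acid to organise the pair. It argued that the carbonyl group would have to be forced out of its resting shape. The cyano group should help delivery to C6 somewhat, and the forecaster thought that the cyclopropyl group and the aryl ring would steady the ketone by conjugation. The forecaster also expected the step to run uphill overall. It inferred a figure for the barrier from these points.

Where should H8 stand at the saddle point? The forecaster reasoned that the proton would be the more easily advanced of the two transfers. It expected H8 to travel along a short contact between O8 and O3. It also expected H8 to lie past the midpoint toward O3 by the time the hydride was partly across.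

What should the transition state look like as a whole? The forecaster judged that both heavy-atom frameworks would already be rearranged at the saddle point. It concluded that the transition state would be central.

Now the calculation takes over. The level is ωB97M-V/def2-TZVP//B3LYP-D3(BJ)/def2-SVP in the gas phase and the energies are given in enthalpy, unless something else is named; a barrier is counted from the complex of the two partners. How high is the climb? In the calculation, the barrier in enthalpy above the complex of the two partners in the gas phase, always with the saddle point and the minima on both sides as optimised at B3LYP-D3(BJ)/def2-SVP, comes to 30.7 kcal/mol at B3LYP-D3(BJ)/def2-SVP, 32.0 kcal/mol at B3LYP-D3(BJ)/def2-TZVP, 34.4 kcal/mol at ωB97X-D/6-311+G(d,p), 33.9 kcal/mol at ωB97X-D/def2-TZVP and 34.7 kcal/mol at ωB97M-V/def2-TZVP. The blind forecast of 43.0 kcal/mol for the barrier in enthalpy above the complex of the two partners at ωB97M-V/def2-TZVP//B3LYP-D3(BJ)/def2-SVP in the gas phase was 8.3 kcal/mol too high.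

Where does H8 stand in the optimised structure? On the side of its new partner, the computed path has H8-O3 at 0.97 Å at the product end of the path and H8-O3 at 1.12 Å at the transition state. The forecast of 1.10 Å for H8-O3 was 0.02 Å too short, which counts as a hit. From the side of its old partner, the path has O8-H8 at 0.97 Å at the reactant end of the path and O8-H8 at 1.27 Å at the transition state. The forecast of 1.35 Å for O8-H8 was 0.08 Å too long, which counts as a hit.

What of the hydrogen on the carbon side? The two ends of the path have H5-C5 at 1.11 Å at the reactant end of the path and H5-C6 at 1.11 Å at the product end of the path. The computed saddle point has H5-C5 at 1.34 Å at the transition state and H5-C6 at 1.36 Å.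

Which way does charge run on the way up? By bond order is meant the Wiberg bond order in the IAO basis, by charge the IAO charge, at B3LYP-D3(BJ)/def2-SVP. Partner A has given up 0.19 e of charge at the transition state, and partner B has taken up 0.19 e of charge at the transition state. Among the frontier orbitals of the two partners, the gap from the HOMO of partner A to the LUMO of partner B at B3LYP-D3(BJ)/def2-SVP, 4.7 eV, is smaller than the gap from the HOMO of partner B to the LUMO of partner A at B3LYP-D3(BJ)/def2-SVP, 8.8 eV.

How far have the bonds come at the top of the climb? The bond order of O8-H8 at the transition state, 0.36, is smaller than that of H5-C5, 0.47. On the other pair, the bond order of H8-O3 at the transition state, 0.52, is larger than that of H5-C6, 0.45. The carbon-oxygen bonds stand as C5-O8 with a bond order of 1.37 at the transition state and C6-O3 with a bond order of 1.23. H5-C5 and H5-C6 are about equally far along at the transition state, and at the transition state, H8-O3 and O8-H8 are about equally far along. Along the path the bonds change in one stage. The four forming and breaking bonds have made 55% of their change in bond order on average at the transition state, with a synchronicity of 0.93 at the transition state. The blind forecast that the transition state would be central holds: the transition state is central.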